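Start with what sits on the reacting atoms in `CC[C:5]1=[CH:8][CH:7]=[CH:9]C1.COC(=O)C[CH:4]=[O:1]>>CC[C@:5]12C[C@H:9]([CH:7]=[CH:8]1)[O:1][C@H:4]2CC(=O)OC`. C5 carries the ethyl group and belongs to the ring of the diene. C9 is the other end of that diene, and you will see that the ring methylene joins the two. C4 is an aldehyde carbon with one hydrogen and a methylene that leads on to the ester group, and O1 is its carbonyl oxygen.

What has to change? Two new bonds must appear: C5-C4 forms and C9-O1 forms. C5-C8 drops to a single bond, C7-C9 drops to a single bond, C4-O1 drops to a single bond, and C8-C7 rises to a double bond. As drawn, from left to right, this step is a hetero-Diels-Alder reaction of a diene with a heterodienophile.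

How high should the climb be from the structures alone? The forecaster judged the aldehyde a plain one because the ester group stood one carbon away from the carbonyl and could not conjugate with it. The forecaster thought a carbonyl a poorer partner than an alkene. The new quaternary carbon at C5 should add resistance, and the ethyl group should raise the reactivity of the diene only mildly. It reasoned that the ring kept the diene in its reactive form. The forecaster inferred a figure for the barrier from these points.

And the energy of the whole step? The forecaster reasoned that two new single bonds replaced a carbon-carbon pi bond and a carbon-oxygen pi bond. The forecaster expected a smaller gain than in an all-carbon case because the carbon-oxygen pi bond was strong. It expected a downhill step all the same.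

Now turn to the calculation. The setting, unless another is named: electronic energy, ωB97M-V/def2-TZVP//B3LYP-D3(BJ)/def2-SVP, the gas phase, with a barrier measured from the separated molecules. This step's numbers are for its exo transition state, which lies above the endo one. The calculation gives a 20.6 kcal/mol barrier in electronic energy above the separated molecules at ωB97M-V/def2-TZVP//B3LYP-D3(BJ)/def2-SVP in the gas phase. The blind forecast of 27.0 kcal/mol for the barrier in electronic energy above the separated molecules at ωB97M-V/def2-TZVP//B3LYP-D3(BJ)/def2-SVP in the gas phase came out 6.4 kcal/mol too high.

From where else can you count? The two partners also form a complex at the reactant end of the path, and that minimum is a starting point of its own. Counting from it, you get a 27.5 kcal/mol barrier in electronic energy above the complex of the two partners at ωB97M-V/def2-TZVP//B3LYP-D3(BJ)/def2-SVP in the gas phase. What lies between the two zeros? Counted from the complex of the two partners the barrier in electronic energy at B3LYP-D3(BJ)/def2-SVP in the gas phase is 9.2 kcal/mol higher than counted from the separated molecules. The depth of the complex is no sharp number here: in a double-zeta basis close partners borrow each other's basis functions, and that lowers both the complex and the transition state by a few kcal/mol against the separated molecules.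

Now keep the geometries and change the method. With the saddle point and the minima on both sides kept as optimised at B3LYP-D3(BJ)/def2-SVP, the barrier in electronic energy above the separated molecules in the gas phase comes to 16.3 kcal/mol at B3LYP-D3(BJ)/def2-SVP, 21.1 kcal/mol at B3LYP-D3(BJ)/def2-TZVP, 21.5 kcal/mol at M06-2X/def2-TZVP, 13.8 kcal/mol at PBE0-D3(BJ)/def2-SVP and 20.6 kcal/mol at ωB97M-V/def2-TZVP. Set against the geometry's own level, going from B3LYP-D3(BJ)/def2-SVP to B3LYP-D3(BJ)/def2-TZVP//B3LYP-D3(BJ)/def2-SVP, in electronic energy in the gas phase, raises the barrier, counted from the separated molecules, by 4.8 kcal/mol. Likewise, going from B3LYP-D3(BJ)/def2-SVP to M06-2X/def2-TZVP//B3LYP-D3(BJ)/def2-SVP, in electronic energy in the gas phase, raises the barrier, counted from the separated molecules, by 5.2 kcal/mol. And going from B3LYP-D3(BJ)/def2-SVP to PBE0-D3(BJ)/def2-SVP//B3LYP-D3(BJ)/def2-SVP, in electronic energy in the gas phase, lowers the barrier, counted from the separated molecules, by 2.5 kcal/mol.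

Where does the step lead? The two sides differ by a reaction energy of -13.5 kcal/mol in electronic energy between the separate, relaxed molecules of the two sides at ωB97M-V/def2-TZVP//B3LYP-D3(BJ)/def2-SVP in the gas phase. The blind forecast of -14.0 kcal/mol for the reaction energy in electronic energy between the separate, relaxed molecules of the two sides at ωB97M-V/def2-TZVP//B3LYP-D3(BJ)/def2-SVP in the gas phase came out 0.5 kcal/mol too low, which counts as a hit. The path closes with a reaction energy of -6.6 kcal/mol in electronic energy between the minima at the two ends of the path at ωB97M-V/def2-TZVP//B3LYP-D3(BJ)/def2-SVP in the gas phase. The same path shows a reaction energy of -2.0 kcal/mol in electronic energy between the minima at the two ends of the path at B3LYP-D3(BJ)/def2-SVP in the gas phase.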